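`C[C:2]1=[CH:3][C:8](=O)[C@:1]1(C)OC(F)(F)F`

Start with what sits on the ring of the reactant. The ring has four atoms and holds a ketone carbonyl and one carbon-carbon double bond. C1 carries a methyl group and a trifluoromethoxy group, and it is a stereocentre as drawn. It is joined to the carbonyl carbon C8 on one side and to C2 on the other. C2 carries a methyl group of its own and is double-bonded to C3, which carries one hydrogen. C3 is joined to C8, and that completes the ring.

Here is the step as drawn: `C[C:2]1=[CH:3][C:8](=O)[C@:1]1(C)OC(F)(F)F>>C/[C:2]([CH:3]=[C:8]=O)=[C:1](\C)OC(F)(F)F`.

As drawn, from left to right, this step is an electrocyclic ring opening of a cyclobutenone to a vinylketene.

Set the two sides next to each other and the changes can be read straight off the drawing. C8-C1 breaks, and the ring is gone. C8-C3 rises to a double bond, so C8 ends up with two double bonds, one to its oxygen and one to C3. C2-C1 rises to a double bond, so the trifluoromethoxy group now stands on an alkene carbon. C3-C2 drops to a single bond. The product is drawn with a defined geometry at the new alkene, and the stereocentre at C1 is gone.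

A chemist planning around this step has a few plain questions. How high is the climb from the ring to the open chain? Where along that climb is the transition state? Does the step run in one go, or does it stop somewhere on the way?

Throughout, energies are given in electronic energy at B3LYP-D3(BJ)/def2-SVP in the gas phase, unless something else is named, and a barrier is counted from the minimum at the reactant end of the path. Also, by bond order is meant the Wiberg bond order in the IAO basis.

The bond to watch is C8-C1, the one that breaks. On the climb, 5% into the stretch of the path in which the bonds change, the electronic energy at B3LYP-D3(BJ)/def2-SVP in the gas phase stands at 13.8 kcal/mol above the minimum at the reactant end of the path; C8-C1 is 1.66 Å long (bond order 0.83).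

Stay with that same bond as the path goes on. At what point along the path is its change at the midway mark? C8-C1 reaches half of its change at 54% of the stretch of the path in which the bonds change.

And where is the top of the climb? The transition state lies at 62% of that stretch. Judged by how far the bond changes have come, the transition state is late.

Does anything stop along the way? Along the path the bonds change in one stage.

Now look at the ring bond at the top. At the transition state itself, 62% into the stretch of the path in which the bonds change, the electronic energy at B3LYP-D3(BJ)/def2-SVP in the gas phase stands at 32.3 kcal/mol above the minimum at the reactant end of the path; C8-C1 is 2.17 Å long (bond order 0.36).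

At 62% of that stretch the path is not yet at its end: the energy there lies 35.7 kcal/mol above the minimum at the product end of the path. The step has a reaction energy in electronic energy between the minima at the two ends of the path at B3LYP-D3(BJ)/def2-SVP in the gas phase that comes to -3.4 kcal/mol.

How high, then, is the climb from the ring? For anyone weighing up this step, the climb comes out as a barrier of 32.3 kcal/mol in electronic energy above the minimum at the reactant end of the path at B3LYP-D3(BJ)/def2-SVP in the gas phase. Beside it stands a barrier of 35.3 kcal/mol in electronic energy above the minimum at the reactant end of the path at ωB97M-V/def2-TZVP//B3LYP-D3(BJ)/def2-SVP in the gas phase.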